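In the step `C1CC([C:8](=[O:2])[SiH3:7])C1>>C1CC([C:8][O:2][SiH3:7])C1`, the carbonyl carbon C8 bears two groups besides its oxygen O2: a silyl group, whose silicon Si7 carries three hydrogens, and a cyclobutyl group, joined to C8 through a ring carbon that carries one hydrogen. C8 itself carries no hydrogen. O2 is a terminal atom in the reactant `[O:2]=[C:8]([SiH3:7])C1CCC1`, bound to C8 alone. The ring of the cyclobutyl group has four carbon atoms, three methylene groups and one methine carbon, and it bears no further substituent. No heteroatom stands in it. As drawn, from left to right, this step is a 1,2-shift of silicon from carbon to oxygen in an acylsilane.

The product `[SiH3:7][O:2][C:8]C1CCC1` holds the same atoms, so the two species are isomers, and both are neutral, with no formal charge on any atom. One molecule enters the step and one leaves it. Three bonds change between the labelled atoms. Si7-O2 forms, a new bond between silicon and oxygen. Si7-C8 breaks, so the silicon-carbon bond of the acylsilane is lost. C8-O2 drops to a single bond, from the double bond drawn in the reactant. Read atom by atom, the drawn structures give the following count. C8 starts with three neighbours, O2, Si7 and the ring carbon, and ends with two, O2 and the ring carbon. In the product it is thus a divalent, neutral carbon: a carbene centre. O2 starts with one neighbour, C8, and ends with two, C8 and Si7, and it stands between carbon and silicon as the oxygen of a siloxy group. Si7 has four neighbours on both sides: its three hydrogens stay, and the remaining bond runs to C8 in the reactant and to O2 in the product. The cyclobutyl group stays attached to C8 on both sides, and its ring stays intact, with its carbon-carbon and carbon-hydrogen bonds as drawn in the reactant. The carbene carbon of the product therefore bears the siloxy group and the cyclobutyl group as its two substituents.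

How far a bond has come means the share that it has made of its change in Wiberg bond order between the path's two ends; energies are electronic, at B3LYP-D3(BJ)/def2-SVP, in the gas phase, counted from the minimum at the reactant end of the path. 37.0 kcal/mol up to the saddle point, +35.0 kcal/mol from end to end of the path. At the saddle point Si7-O2 measures 1.81 Å (bond order 0.48) and Si7-C8 measures 2.09 Å (bond order 0.44). There the two forming and breaking bonds have come 62% of their way on the mean; in its class, 50 steps computed alike, the median is 56% and eight of ten lie between 50% and 62%: this step lies at the upper edge of that span, within a point of its end. These steps split at their median reaction energy, +32.5 kcal/mol: the less uphill half has its saddle points at a median of 51%, the other half at 58%: in this class the bonds have come less far at the saddle points of the less uphill steps; this step is of the more uphill half. Three classes, computed alike and ordered by their median reaction energies, each with that median and, behind it, the median of how far the bonds have come at its saddle points: 47 steps of the kind a 1,3-dipolar cycloaddition of a nitrile imine to a nitrile: -78.0 kcal/mol, 17%; 617 steps of the kind a hetero-Diels-Alder reaction of a diene with a heterodienophile: -15.4 kcal/mol, 43%; this step's own class, 50 steps: +32.5 kcal/mol, 56%. On a next step of this step's class allow for 6 points to either side of the class's median: eight of ten or more of its steps lie within that; less far the less uphill that next step is. With the geometries unchanged, a better level, ωB97M-V/def2-TZVP, gives this step a barrier of 29.7 kcal/mol and a reaction energy of +28.1 kcal/mol. At ωB97M-V/def2-TZVP the median reaction energy for this step's class would be about +26 kcal/mol in place of +32.5 kcal/mol.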